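`COc1cccc(-[c:5]2[n:9][n:4](C)[c:6](=O)[o:1]2)c1`

The bonds at issue join the labelled atoms C5, O1, N4 and C6 in the reaction `COc1cccc(-[c:5]2[n:9][n:4](C)[c:6](=O)[o:1]2)c1>>COc1cccc([C:5]#[N+:9][N-:4]C)c1.O=[C:6]=[O:1]`. The step drawn here, read from left to right, is a loss of carbon dioxide from a 1,3,4-oxadiazol-2(3H)-one to a nitrile imine. The reactant is a neutral five-membered heterocycle. Its ring runs through C5, N9, N4, C6 and O1. Two ring bonds break, C5-O1 and N4-C6, and this divides the ring into a chain of three atoms, C5, N9 and N4, and a unit of two atoms, C6 and O1. No bond forms between atoms that are apart in the reactant. Drawn with localised bonds, the ring has a double bond between C5 and N9 and a single bond between C6 and O1. C5 carries an aryl group, a benzene ring with a methoxy group meta to the point of attachment. N4 carries a methyl group. C6 carries a carbonyl oxygen outside the ring. One product is the open-chain nitrile imine, in which C5-N9 rises to a triple bond. In this molecule, N9 has a formal positive charge and N4 a formal negative charge, and the charges cancel overall. The other product is carbon dioxide, in which C6-O1 rises to a double bond. C6 there holds two double bonds to oxygen, one of them to the former carbonyl oxygen. Each reaction energy is the difference between the separate, relaxed molecules of the two sides: what the product side has, less what the reactant side has; the level is B3LYP-D3(BJ)/def2-SVP in the gas phase, for geometries and harmonic frequencies too; throughout this class one molecule becomes two; 298.15 K, every species an ideal gas at 1 atm. This step's reaction energy is 50.2 kcal/mol in electronic energy and 33.6 kcal/mol in free energy: a correction of -16.6 kcal/mol. The entropy term alone comes to -13.8 kcal/mol: two molecules move and turn freely where one did, and what was vibration is now free motion; zero-point energy and thermal enthalpy make up the other -2.8 kcal/mol of the correction. Over all 8,144 computed steps in which one molecule becomes two, whatever their class, none larger than 24 non-hydrogen atoms, the middle one of the corrections is -15.1 kcal/mol; four in five stay between -17.1 kcal/mol and -13.3 kcal/mol; a step of an unknown class can go by this: take 15.1 kcal/mol off its electronic reaction energy, give or take 2.0 kcal/mol. The margin is too narrow for some kinds of splitting, though, which take off about 18 kcal/mol. The 111 steps counted for this class have their median correction at -16.4 kcal/mol, and four in five of the corrections lie between -16.9 kcal/mol and -15.7 kcal/mol; the step told here stands inside that range. To estimate the reaction energy in free energy of a further step of this class, take 16.4 kcal/mol off its electronic reaction energy and allow 0.7 kcal/mol, as far as that range reaches from the median; a margin here is on the correction alone, not on the reaction energy's own accuracy. For this step the count of molecules alone leads to 35.1 kcal/mol, the calculation to 33.6 kcal/mol: a gap of 1.5 kcal/mol, inside the count's margin of 2.0 kcal/mol. By the class's rule the estimate is 50.2 kcal/mol less 16.4 kcal/mol, or 33.8 kcal/mol: a gap of 0.2 kcal/mol to the computed 33.6 kcal/mol, inside that rule's margin of 0.7 kcal/mol; on this step the class's rule is the closer of the two.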